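`C[Si](C)(C)[C:3]1=[CH:1]C[CH:8]=[CH:7]1.FC(F)[CH:5]=[O:4]`

A trimethylsilyl group sits on C3, right next to the reacting atom C1. A difluoromethyl group sits on C5, the carbonyl carbon of the aldehyde. I write the step down as drawn: `C[Si](C)(C)[C:3]1=[CH:1]C[CH:8]=[CH:7]1.FC(F)[CH:5]=[O:4]>>C[Si](C)(C)[C:3]1=[CH:7][C@@H:8]2C[C@H:1]1[O:4][C@H:5]2C(F)F`.

I read the ring first. C3 is double-bonded to C1, and C7 is double-bonded to C8. C3 and C7 are joined by a single bond. A methylene joins C1 to C8 and closes a ring of five atoms. C8 and C1 are the ends of this unit.

The step drawn here, read from left to right, is a hetero-Diels-Alder reaction of a diene with a heterodienophile.

I commit to the bonds. C8-C5 forms. C1-O4 forms. C5-O4 drops to a single bond. C3-C1 drops to a single bond, and so does C8-C7. C7-C3 rises to a double bond. The transition state is exo, and its reacting atoms form a ring of six atoms.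

How high should the climb be? The forecaster reasoned that the difluoromethyl group would drain electron density from the carbonyl and lower its empty orbital. That should make the aldehyde a better dienophile than a plain one. The barrier should then sit below an uncatalysed value. The forecaster thought uneven bond formation would add some back.

And how far down should the step go? The forecaster reasoned that the lost carbonyl pi bond would be strong. It expected the new carbon-oxygen single bond to sit in a bicyclic ether and the diene ring to lose some conjugation. It concluded that the step would run downhill, though less so than an all-carbon one.

Now I fix the count. Unless something else is named, barriers are counted from the separated molecules and given in electronic energy, in the gas phase, at ωB97M-V/def2-TZVP//B3LYP-D3(BJ)/def2-SVP. The calculation gives a 13.7 kcal/mol barrier at ωB97M-V/def2-TZVP//B3LYP-D3(BJ)/def2-SVP in the gas phase, in electronic energy, above the separated molecules. The blind forecast of 21.0 kcal/mol for the barrier in electronic energy above the separated molecules at ωB97M-V/def2-TZVP//B3LYP-D3(BJ)/def2-SVP in the gas phase lies 7.3 kcal/mol over the calculated value.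

Next I ask where the count starts. The two partners also form a complex, and that minimum is a second zero. From it the climb comes to an 18.8 kcal/mol barrier at ωB97M-V/def2-TZVP//B3LYP-D3(BJ)/def2-SVP in the gas phase, in electronic energy, above the complex of the two partners.

I put the same question to the method that made the geometries. Counted from the complex of the two partners the barrier in electronic energy at B3LYP-D3(BJ)/def2-SVP in the gas phase is 8.2 kcal/mol higher than counted from the separated molecules. One caution: in a basis of this size each partner borrows the other's basis functions once the two are close, which lowers the complex and the transition state by a few kcal/mol against the separated molecules (basis-set superposition).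

Now I swap the method and keep the structures. Keeping the structures of the saddle point and of the minima on both sides as B3LYP-D3(BJ)/def2-SVP gave them, the barrier in electronic energy above the separated molecules in the gas phase is 9.0 kcal/mol at B3LYP-D3(BJ)/def2-SVP, 14.5 kcal/mol at M06-2X/def2-TZVP, 11.9 kcal/mol at ωB97X-D/def2-SVP and 13.7 kcal/mol at ωB97M-V/def2-TZVP. I take the shifts one at a time. With B3LYP-D3(BJ)/def2-SVP as the reference, M06-2X/def2-TZVP//B3LYP-D3(BJ)/def2-SVP gives a barrier, counted from the separated molecules, that is 5.5 kcal/mol higher, in electronic energy in the gas phase. The second shift is the one with the small basis. With B3LYP-D3(BJ)/def2-SVP as the reference, ωB97X-D/def2-SVP//B3LYP-D3(BJ)/def2-SVP gives a barrier, counted from the separated molecules, that is 2.9 kcal/mol higher, in electronic energy in the gas phase.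

Last I swap the medium. I start with one solvent and its two models. At B3LYP-D3(BJ)/def2-SVP, in electronic energy, a conductor-like polarizable continuum model of acetonitrile in place of the gas phase moves the barrier, counted from the separated molecules, by 0.9 kcal/mol: the two values count as about the same. At B3LYP-D3(BJ)/def2-SVP, in electronic energy, the SMD (solvation model based on density) continuum model of acetonitrile in place of the gas phase moves the barrier, counted from the separated molecules, by 0.1 kcal/mol: the two values count as about the same. Then comes the other solvent, again with two models. At B3LYP-D3(BJ)/def2-SVP, in electronic energy, a conductor-like polarizable continuum model of toluene in place of the gas phase moves the barrier, counted from the separated molecules, by 0.4 kcal/mol: the two values count as about the same. At B3LYP-D3(BJ)/def2-SVP, in electronic energy, the SMD (solvation model based on density) continuum model of toluene in place of the gas phase moves the barrier, counted from the separated molecules, by 0.5 kcal/mol: the two values count as about the same.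

That leaves the destination. The step ends with a -20.3 kcal/mol reaction energy at ωB97M-V/def2-TZVP//B3LYP-D3(BJ)/def2-SVP in the gas phase, in electronic energy, between the separate, relaxed molecules of the two sides. The blind forecast of -17.0 kcal/mol for the reaction energy in electronic energy between the separate, relaxed molecules of the two sides at ωB97M-V/def2-TZVP//B3LYP-D3(BJ)/def2-SVP in the gas phase lies 3.3 kcal/mol over the calculated value. The path closes with a -15.1 kcal/mol reaction energy at ωB97M-V/def2-TZVP//B3LYP-D3(BJ)/def2-SVP in the gas phase, in electronic energy, between the minima at the two ends of the path. The geometry's method gives a -10.4 kcal/mol reaction energy at B3LYP-D3(BJ)/def2-SVP in the gas phase, in electronic energy, between the minima at the two ends of the path.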